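The bonds to be made and broken in `CO[CH:2](OC)[C:1](=[O:4])[N-:5][N+:9](C)(C)C>>CO[CH:2](OC)[N:5]=[C:1]=[O:4].C[N:9](C)C` are C2-N5, which forms, and C2-C1 and N5-N9, which break. As drawn, from left to right, this step is a Curtius-type rearrangement of an N-acyl aminimide, the carbon group passing from the acyl carbon to nitrogen as the tertiary amine leaves. The reactant `CO[CH:2](OC)[C:1](=[O:4])[N-:5][N+:9](C)(C)C` is neutral overall and is drawn with two formal charges on neighbouring nitrogens: N5 bears the negative charge, and N9 bears the positive charge and three methyl groups. N5 is also bonded to the acyl carbon C1, which has a double bond to O4 and a single bond to C2. C2 carries one hydrogen and two methoxy groups. One product, `C[N:9](C)C`, is the neutral tertiary amine, in which N9 bears its three methyl groups and a lone pair. The other product, `CO[CH:2]([N:5]=[C:1]=[O:4])OC`, is an isocyanate. Its new C2-N5 bond places the carbon with the two methoxy groups on nitrogen, and C1-N5 rises to a double bond. N5 now has no formal charge and has C1 and C2 as its two neighbours, while C1 is bonded to N5 and O4 alone.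

B3LYP-D3(BJ)/def2-SVP, gas phase, for energies, geometries and harmonic frequencies alike; in this class one molecule passes through the saddle point, and both barriers count from the reactant at its lowest located minimum. At absolute zero the vibrations still hold energy, the zero-point energy; its change up to the saddle point corrects the electronic barrier. With zero-point energy the barrier of this step reads 22.0 kcal/mol, in electronic energy 25.4 kcal/mol: they differ by the correction, -3.4 kcal/mol. The corrections of 33 counted steps of the class have a median of -4.0 kcal/mol; four fifths lie from -4.2 kcal/mol to -3.9 kcal/mol; the step told here lies over that range. With 4.0 kcal/mol taken off, the electronic barrier met the barrier with zero-point energy within 0.2 kcal/mol in at least four of five counted steps; the same serves for a further step of the class. Tried on this step: 25.4 kcal/mol with 4.0 kcal/mol taken off comes to 21.4 kcal/mol; the calculation gives 22.0 kcal/mol: 0.6 kcal/mol off, outside the margin.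

How often such an estimate holds was counted on some computed cases of the class; for further cases it may hold less often.

This step's electronic barrier is better taken from ωB97M-V/def2-TZVP, which on the same geometries gives 33.4 kcal/mol.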